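A: We begin at the reactant end of the path, where every bond stands as drawn. The step is `CC(=O)[C@@H]1[C@@H](C(F)(F)F)[C@H:7]2[C:6](=O)[O:1][C@@H:4]1[CH:5]=[CH:9]2>>O=[C:6]=[O:1].CC(=O)[C@@H]1[C@@H](C(F)(F)F)[CH:7]=[CH:9][CH:5]=[CH:4]1`.

B: What does the reactant look like as drawn?

A: It has a bicyclic skeleton with the bridgeheads C7 and C4. Three bridges of two atoms each join them, so every ring of the skeleton has six members. One bridge is the ester unit: C6, which carries the carbonyl oxygen and is bonded to C7, and O1, which is bonded to C4. One bridge is the alkene, C5 and C9. The third is a saturated pair of carbons: the one bonded to C4 carries the acetyl group, and the one bonded to C7 carries the trifluoromethyl group.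

A: The step drawn here, read from left to right, is a retro-Diels-Alder loss of carbon dioxide from the bicyclic adduct of a 2-pyrone and an alkene.

B: Then which bonds go, and what is left?

A: C7-C6 breaks and C4-O1 breaks. C6 and O1 leave with the carbonyl oxygen as `O=[C:6]=[O:1]`, and O1-C6 gains double-bond character. In the six-membered carbon ring that stays, C7-C9 rises to a double bond, C5-C4 rises to a double bond, and C9-C5 drops to a single bond. That ring is `CC(=O)[C@H]1C=CC=C[C@@H]1C(F)(F)F`, still bearing both groups.

B: What do the numbers along the path refer to?

A: Barriers are counted from the minimum at the reactant end of the path; unless something else is named they are given in electronic energy, in the gas phase, at B3LYP-D3(BJ)/def2-SVP. By bond order is meant the Wiberg bond order in the IAO basis.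

B: Do C7-C6 and C4-O1 change together or one after the other?

A: Along the path C4-O1 changes before C7-C6. C4-O1 reaches half of its change at 39% of the stretch of the path in which the bonds change, and C7-C6 reaches half of its change at 59% of that stretch.

B: Then take both bonds on the climb, C7-C6 and C4-O1, by length and bond order.

A: At 49% of the stretch of the path in which the bonds change the electronic energy at B3LYP-D3(BJ)/def2-SVP in the gas phase is 32.0 kcal/mol above the minimum at the reactant end of the path, with C7-C6 at 1.77 Å (bond order 0.62), C4-O1 at 2.15 Å (0.30).

B: Where does the transition state lie?

A: The transition state comes at 51% of the stretch of the path in which the bonds change. Judged by how far the bond changes have come at the transition state, 53% on average (under 40% early, over 60% late), the transition state is central; the per cent of the stretch says where it lies on the way, which is another measure.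

B: How high is it?

A: The climb comes out as a 32.0 kcal/mol barrier in electronic energy above the minimum at the reactant end of the path at B3LYP-D3(BJ)/def2-SVP in the gas phase. Beside it stands a 39.3 kcal/mol barrier in electronic energy above the minimum at the reactant end of the path at ωB97M-V/def2-TZVP//B3LYP-D3(BJ)/def2-SVP in the gas phase.

B: Now C7-C6 and C4-O1 on the other side of the transition state?

A: At 96% of the stretch of the path in which the bonds change the electronic energy at B3LYP-D3(BJ)/def2-SVP in the gas phase is 11.2 kcal/mol above the minimum at the reactant end of the path, with C7-C6 at 2.35 Å (bond order 0.09), C4-O1 at 2.45 Å (0.02). At 96% of that stretch the path is not yet at its end: the energy there lies 21.2 kcal/mol above the minimum at the product end of the path. The calculation gives a reaction energy of -10.0 kcal/mol in electronic energy between the minima at the two ends of the path at B3LYP-D3(BJ)/def2-SVP in the gas phase.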